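`C/[CH:2]=[CH:5]\Br.Clc1ccc([C:4](=[O:1])[O:9][OH:7])cc1`

C2 carries a methyl group and C5 carries a bromine. C2 and C5 share a double bond. In the other partner, C4 sits on a chlorophenyl ring. C4 also bears the carbonyl oxygen O1 and the peroxide chain through O9. O7 stands at the end of that chain and carries H7.

The reaction as drawn is `C/[CH:2]=[CH:5]\Br.Clc1ccc([C:4](=[O:1])[O:9][OH:7])cc1>>C[C@@H:2]1[C@H:5](Br)[O:7]1.Clc1ccc([C:4]([OH:1])=[O:9])cc1`.

As drawn, from left to right, this step is an epoxidation of an alkene by a peracid (the Prilezhaev reaction).

I count the bonds. C2-O7, C5-O7 and H7-O1 form. O7-H7 and O7-O9 break. O9-C4 rises to a double bond. C4-O1 and C2-C5 each drop to a single bond. So O7 goes over to the two carbons, and H7 goes over to O1.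

The forecaster reasoned that the methyl on C2 would help the alkene act as a nucleophile. It reasoned that the bromine on C5 would make the double bond a poorer nucleophile. The forecaster judged the alkene somewhat deactivated. It expected a barrier above that of a plain alkene. Oxygen transfer should be the essential event, with H7 still on O7 at the saddle. The forecaster concluded that C2-O7 would change earlier than O7-H7. It argued that oxygen transfer and proton shift would be separated in time on one saddle, so the path would run in two stages. The forecaster inferred from the deactivated alkene that the transition state would be central.

Now I walk the path myself. Unless something else is named, barriers are counted from the complex of the two partners and given in electronic energy, in the gas phase, at B3LYP-D3(BJ)/def2-SVP. Charges are IAO charges and bond orders are Wiberg bond orders in the IAO basis.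

Where does the transition state lie? 41% of the stretch of the path in which the bonds change lies before the transition state. I stop there and look at O7 and each of its contacts. Once 41% of the stretch of the path in which the bonds change lies behind, the electronic energy at B3LYP-D3(BJ)/def2-SVP in the gas phase has come to 19.6 kcal/mol above the complex of the two partners; C2-O7 measures 1.96 Å (bond order 0.36), C5-O7 measures 2.19 Å (0.26), H7-O1 measures 1.60 Å (0.16), O7-H7 measures 1.01 Å (0.70), O7-O9 measures 1.84 Å (0.50).

How high is the climb? The calculation gives a barrier that comes to 28.7 kcal/mol above the complex of the two partners, in electronic energy at ωB97M-V/def2-TZVP//B3LYP-D3(BJ)/def2-SVP in the gas phase. Beside it stands a barrier that comes to 19.6 kcal/mol above the complex of the two partners, in electronic energy at B3LYP-D3(BJ)/def2-SVP in the gas phase. The blind forecast of 18.0 kcal/mol for the barrier in electronic energy above the complex of the two partners at B3LYP-D3(BJ)/def2-SVP in the gas phase was 1.6 kcal/mol too low, which counts as a hit.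

How far along are the bonds at the saddle? The blind forecast that the transition state would be central does not hold: the several forming and breaking bonds have made 29% of their change in bond order at the transition state, on average: by that measure (under 40% early, over 60% late) it is early; where it lies on the way, in per cent of the stretch, is another measure. I compare the peroxide bond with the bond to H7. At the transition state, O7-H7 is less advanced than O7-O9.

Do the bonds change together or one after the other? The blind forecast that the path would run in two stages does not hold: along the path the bonds change in one stage. Turning to the sequence, the forecast that C2-O7 would change before O7-H7 along the path holds: along the path C2-O7 changes before O7-H7. I take the two carbons now. Along the path C5-O7 lags behind C2-O7. C2-O7 is half changed at 48% of the stretch of the path in which the bonds change, and C5-O7 is half changed at 67% of that stretch. Then H7. Along the path H7-O1 and O7-H7 change together.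

I stop once more and check where H7 stands, between O7 and O1. Once 99% of the stretch of the path in which the bonds change lies behind, the electronic energy at B3LYP-D3(BJ)/def2-SVP in the gas phase has come to 24.7 kcal/mol below the complex of the two partners; C2-O7 measures 1.46 Å (bond order 0.90), C5-O7 measures 1.71 Å (0.80), H7-O1 measures 1.01 Å (0.69), O7-H7 measures 1.59 Å (0.16), O7-O9 measures 2.30 Å (0.03).

From the point at 99% of that stretch the energy has 33.9 kcal/mol yet to fall to the minimum at the product end of the path.

The step closes with a -58.6 kcal/mol reaction energy between the minima at the two ends of the path, in electronic energy at B3LYP-D3(BJ)/def2-SVP in the gas phase.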